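In `[CH2:3]=[N+:2]=[N-:7].c1cncc([C:4]#[CH:9])c1>>c1cncc([C:4]2=[CH:9][N:7]=[N:2][CH2:3]2)c1` two new bonds have to be made, C3-C4 and N7-C9. C3-C4 joins the methylene carbon of the diazo compound to the alkyne carbon that carries the pyridine ring, and N7-C9 joins the terminal nitrogen to the alkyne carbon that carries hydrogen. C3-N2 drops to a single bond, and the triple bond C4-C9 is drawn as a double bond in the product. The positive charge drawn on N2 and the negative charge drawn on N7 are both gone from the drawn product, in which C3, C4, C9, N7 and N2 make up a five-membered ring.

As drawn, from left to right, this step is a 1,3-dipolar cycloaddition of a diazo compound to an alkyne.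

The saddle point and the minima on both sides were optimised at B3LYP-D3(BJ)/def2-SVP. Every other level taken up here is a single point on those structures. Two questions are open. How high is the barrier, and what reaction energy goes with it? And how far do those two numbers differ from level to level, with the structures kept?

Here the level is B3LYP-D3(BJ)/def2-SVP in the gas phase, energies are told in electronic energy and a barrier is measured from the separated molecules, save where something else is named.

For the saddle point the calculation finds a barrier of 14.5 kcal/mol above the separated molecules, in electronic energy at B3LYP-D3(BJ)/def2-SVP in the gas phase. Beside it stands a -54.8 kcal/mol reaction energy between the separate, relaxed molecules of the two sides, in electronic energy at B3LYP-D3(BJ)/def2-SVP in the gas phase.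

What becomes of these numbers when the basis set alone is exchanged? Next in line is B3LYP-D3(BJ)/def2-TZVP, which assigns the step a barrier of 16.5 kcal/mol above the separated molecules, in electronic energy at B3LYP-D3(BJ)/def2-TZVP//B3LYP-D3(BJ)/def2-SVP in the gas phase. The two sides now lie apart by a -49.9 kcal/mol reaction energy between the separate, relaxed molecules of the two sides, in electronic energy at B3LYP-D3(BJ)/def2-TZVP//B3LYP-D3(BJ)/def2-SVP in the gas phase. Set against the level of the geometry, in electronic energy in the gas phase, the change from B3LYP-D3(BJ)/def2-SVP to B3LYP-D3(BJ)/def2-TZVP//B3LYP-D3(BJ)/def2-SVP raises the barrier, counted from the separated molecules, by 2.0 kcal/mol.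

And what becomes of them when the basis set of the geometry stays and the density functional is exchanged? With PBE0-D3(BJ)/def2-SVP the step has a barrier of 13.4 kcal/mol above the separated molecules, in electronic energy at PBE0-D3(BJ)/def2-SVP//B3LYP-D3(BJ)/def2-SVP in the gas phase. The two sides are then separated by a -63.7 kcal/mol reaction energy between the separate, relaxed molecules of the two sides, in electronic energy at PBE0-D3(BJ)/def2-SVP//B3LYP-D3(BJ)/def2-SVP in the gas phase. Set against the level of the geometry once again, in electronic energy in the gas phase, the change from B3LYP-D3(BJ)/def2-SVP to PBE0-D3(BJ)/def2-SVP//B3LYP-D3(BJ)/def2-SVP lowers the barrier, counted from the separated molecules, by 1.1 kcal/mol.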